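`CO/[CH:5]=[CH:1]/[CH:8]=[CH2:7].C[C:4](C1CC1)=[S:2]>>CO[C@H:5]1[CH:1]=[CH:8][CH2:7][S:2][C@:4]1(C)C1CC1`

`CO/[CH:5]=[CH:1]/[CH:8]=[CH2:7].C[C:4](c1ccco1)=[S:2]>>CO[C@H:5]1[CH:1]=[CH:8][CH2:7][S:2][C@:4]1(C)c1ccco1`

The two reactions drawn here belong to one class: read from left to right, each is a hetero-Diels-Alder reaction of a diene with a thiocarbonyl compound.

In both reactions the diene is the same molecule: a chain of four carbons running C5, C1, C8, C7, with double bonds at C5-C1 and C8-C7, a methoxy group on C5 and a methylene end at C7. Its partner in each case is a thiocarbonyl compound in which C4 is doubly bonded to the sulfur S2 and carries a methyl group. In both, two bonds form: C5-C4 joins carbon to carbon, and C7-S2 joins the methylene end to sulfur. No drawn bond breaks. C5-C1, C8-C7 and C4-S2 each drop to a single bond, and C1-C8 rises to a double bond. The one group that is changed is the other substituent on C4. The cyclopropyl member has a three-membered carbon ring there; the 2-furyl member has a five-membered ring of four carbons and one oxygen, bound through the carbon next to that oxygen. This group stands directly on a reacting atom, one end of the new bond C5-C4. Each product is a six-membered ring of five carbons and one sulfur, with S2 between C4 and C7, the double bond at C1-C8, the methoxy group on C5, and the methyl group and the varied group both on C4.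

The kind of energy and the medium stay the same throughout: electronic energy, in the gas phase; no lower barrier is named where the two lie within 1.0 kcal/mol; the geometries come from B3LYP-D3(BJ)/def2-SVP for both levels; the two barriers have the same kind of zero: the separated molecules.

For the cyclopropyl member the barrier at B3LYP-D3(BJ)/def2-SVP is 9.7 kcal/mol, for the 2-furyl member it is 7.2 kcal/mol; the gap is 2.5 kcal/mol, and the lower barrier is the 2-furyl member's.

The cyclopropyl member's barrier stands at 13.6 kcal/mol and the 2-furyl member's at 10.5 kcal/mol at B3LYP-D3(BJ)/def2-TZVP; between the two lies a gap of 3.1 kcal/mol, the 2-furyl member being the lower.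

Between B3LYP-D3(BJ)/def2-SVP and B3LYP-D3(BJ)/def2-TZVP the two barriers move by +3.9 kcal/mol (the cyclopropyl member) and +3.3 kcal/mol (the 2-furyl member); taken as the 2-furyl member's barrier less the cyclopropyl member's, the gap is -2.5 kcal/mol at B3LYP-D3(BJ)/def2-SVP and -3.1 kcal/mol at B3LYP-D3(BJ)/def2-TZVP, a move of 0.6 kcal/mol.

For the 80 pairs counted in this class, which 107 reactions make up, a barrier's move has a median size of 3.5 kcal/mol, a gap's move one of 0.2 kcal/mol, and eight of ten gaps move by no more than 0.5 kcal/mol; where the gap is called at B3LYP-D3(BJ)/def2-SVP, in 57 pairs, the order holds at B3LYP-D3(BJ)/def2-TZVP in 56, turns in none and is too close to call in 1; the class's count takes in this pair too.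

When a further pair of the class is taken up, the gap at B3LYP-D3(BJ)/def2-SVP stands for the gap at B3LYP-D3(BJ)/def2-TZVP, give or take 0.5 kcal/mol in eight cases of ten; against a gap's 0.2 kcal/mol, a barrier's own median move is 3.5 kcal/mol: twice as much or more; these numbers leave aside how near either level comes to the truth.

The gap of this pair moves by 0.6 kcal/mol, which lies beyond the 0.5 kcal/mol that covers eight cases of ten; the order of the two holds, with the 2-furyl member the lower at B3LYP-D3(BJ)/def2-SVP as at B3LYP-D3(BJ)/def2-TZVP.

How often such an estimate holds was counted on some computed cases of the class; for further cases it may hold less often.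

Each member's transition state is the exo one; the endo paths are not compared here.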